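`O=[C:4]1[CH:6]=[C:2](C(F)(F)F)[C@@H:3]1Cl`

A: Take the four-membered ring as drawn. C3 carries a chlorine and a hydrogen, its neighbour C2 carries the trifluoromethyl group, C6 carries a hydrogen, and C4 is the carbonyl carbon, bonded to C3 and C6.

B: Write out the step.

A: The step as drawn is `O=[C:4]1[CH:6]=[C:2](C(F)(F)F)[C@@H:3]1Cl>>O=[C:4]=[CH:6]/[C:2](C(F)(F)F)=[CH:3]\Cl`.

A: The step drawn here, read from left to right, is an electrocyclic ring opening of a cyclobutenone to a vinylketene.

B: Which bonds change?

A: C4-C3 breaks, and that opens the ring. C4-C6 rises to a double bond, C2-C3 rises to a double bond, and C6-C2 drops to a single bond. The chlorine stays on C3 and the trifluoromethyl group stays on C2.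

B: Where do the structures come from?

A: The saddle point and the minima on both sides were optimised at B3LYP-D3(BJ)/def2-SVP, in the gas phase. Every other level is a single point on those structures.

B: Two things are open, then. How high is the barrier at each level, and how far does each level stand from the level of the geometry?

A: Unless something else is named, an energy here is an electronic energy at B3LYP-D3(BJ)/def2-SVP in the gas phase, and a barrier is counted from the reactant at its lowest located minimum. The ring opening faces a 31.4 kcal/mol barrier in electronic energy above the reactant at its lowest located minimum at B3LYP-D3(BJ)/def2-SVP in the gas phase.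

B: And the other levels, one basis set after another?

A: The next level gives a 32.5 kcal/mol barrier in electronic energy above the reactant at its lowest located minimum at B3LYP/6-31G(d)//B3LYP-D3(BJ)/def2-SVP in the gas phase. Then comes a 31.9 kcal/mol barrier in electronic energy above the reactant at its lowest located minimum at B3LYP/def2-SVP//B3LYP-D3(BJ)/def2-SVP in the gas phase. After that stands a 30.0 kcal/mol barrier in electronic energy above the reactant at its lowest located minimum at B3LYP-D3(BJ)/def2-TZVP//B3LYP-D3(BJ)/def2-SVP in the gas phase. The step also has a 34.3 kcal/mol barrier in electronic energy above the reactant at its lowest located minimum at PBE0-D3(BJ)/def2-SVP//B3LYP-D3(BJ)/def2-SVP in the gas phase. The list closes with a 33.0 kcal/mol barrier in electronic energy above the reactant at its lowest located minimum at PBE0-D3(BJ)/def2-TZVP//B3LYP-D3(BJ)/def2-SVP in the gas phase.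

B: What about the two sides of the step, the ring against the open chain?

A: The open chain ends at a -10.4 kcal/mol reaction energy in electronic energy between the separate, relaxed molecules of the two sides at B3LYP-D3(BJ)/def2-SVP in the gas phase. In the same order of levels, the calculation has a -6.8 kcal/mol reaction energy in electronic energy between the separate, relaxed molecules of the two sides at B3LYP/6-31G(d)//B3LYP-D3(BJ)/def2-SVP in the gas phase and a -9.8 kcal/mol reaction energy in electronic energy between the separate, relaxed molecules of the two sides at B3LYP/def2-SVP//B3LYP-D3(BJ)/def2-SVP in the gas phase. Next come a -11.2 kcal/mol reaction energy in electronic energy between the separate, relaxed molecules of the two sides at B3LYP-D3(BJ)/def2-TZVP//B3LYP-D3(BJ)/def2-SVP in the gas phase and a -6.3 kcal/mol reaction energy in electronic energy between the separate, relaxed molecules of the two sides at PBE0-D3(BJ)/def2-SVP//B3LYP-D3(BJ)/def2-SVP in the gas phase. The remaining entry is a -6.7 kcal/mol reaction energy in electronic energy between the separate, relaxed molecules of the two sides at PBE0-D3(BJ)/def2-TZVP//B3LYP-D3(BJ)/def2-SVP in the gas phase.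

B: Now the barrier once again, as shifts against the level of the geometry, in that same order.

A: Going from B3LYP-D3(BJ)/def2-SVP to B3LYP/6-31G(d)//B3LYP-D3(BJ)/def2-SVP, in electronic energy in the gas phase, raises the barrier, counted from the reactant at its lowest located minimum, by 1.1 kcal/mol. Next, going from B3LYP-D3(BJ)/def2-SVP to B3LYP/def2-SVP//B3LYP-D3(BJ)/def2-SVP, in electronic energy in the gas phase, moves the barrier, counted from the reactant at its lowest located minimum, by 0.5 kcal/mol, which counts as about the same. Then, going from B3LYP-D3(BJ)/def2-SVP to B3LYP-D3(BJ)/def2-TZVP//B3LYP-D3(BJ)/def2-SVP, in electronic energy in the gas phase, lowers the barrier, counted from the reactant at its lowest located minimum, by 1.4 kcal/mol.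

B: And the last two levels?

A: Going from B3LYP-D3(BJ)/def2-SVP to PBE0-D3(BJ)/def2-SVP//B3LYP-D3(BJ)/def2-SVP, in electronic energy in the gas phase, raises the barrier, counted from the reactant at its lowest located minimum, by 2.9 kcal/mol. Finally, going from B3LYP-D3(BJ)/def2-SVP to PBE0-D3(BJ)/def2-TZVP//B3LYP-D3(BJ)/def2-SVP, in electronic energy in the gas phase, raises the barrier, counted from the reactant at its lowest located minimum, by 1.6 kcal/mol.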